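One bond has to be made and one broken in `CO[C:5](=[CH2:6])[CH2:8][O:2][C:4](SC)=[S:3]>>CO[C:5]([CH2:6][S:3][C:4](SC)=[O:2])=[CH2:8]`: S3-C6 forms and O2-C8 breaks. The step drawn here, read from left to right, is a concerted [3,3] rearrangement of an O-allylic thiono compound to the S-allylic thiolo compound. The reactant `[CH2:6]=[C:5]([CH2:8][O:2][C:4](=[S:3])SC)OC` contains a three-carbon unit with C5 in the middle: C5 is doubly bonded to the methylene end C6, singly bonded to the methylene carbon C8, and carries a methoxy group. C8 bears O2, the oxygen that links this unit to C4. C4 is a thiocarbonyl carbon, doubly bonded to S3 and carrying a methylthio group as well as O2. The atoms S3, C4, O2, C8, C5 and C6 run as an open chain in the reactant, with S3 and C6 at its two ends. At the saddle point these reacting atoms form a ring of six atoms, a boat. On the way to the product `[CH2:8]=[C:5]([CH2:6][S:3][C:4](=[O:2])SC)OC`, C4-O2 rises to a double bond and S3-C4 drops to a single bond, while C8-C5 rises to a double bond and C5-C6 drops to a single bond. C4 now bears a carbonyl oxygen, and C8 is now a methylene end. Barriers from the reactant at its lowest located minimum, in electronic energy, in the gas phase, on geometries optimised at B3LYP-D3(BJ)/def2-SVP. At M06-2X/def2-TZVP this step's barrier is 33.8 kcal/mol, at ωB97M-V/def2-TZVP 32.9 kcal/mol: a move by -0.9 kcal/mol. For that change the class's median is -1.1 kcal/mol over 201 steps computed alike; eight of ten lie between -1.5 kcal/mol and -0.6 kcal/mol; this step lies inside that span. For a next step computed alike expect the barrier at ωB97M-V/def2-TZVP within 0.5 kcal/mol of its barrier at M06-2X/def2-TZVP plus the class's median: it held in eight of ten or more of these steps. Left as it stands, this step's 33.8 kcal/mol at M06-2X/def2-TZVP lies 0.9 kcal/mol from its barrier at ωB97M-V/def2-TZVP; once the median is added the distance is 0.2 kcal/mol (the sum: 32.7 kcal/mol): within the allowance. This step belongs to the 201 steps counted.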